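The amine borane `[BH3-:5][NH2+:4]CC(=O)OC` has its nitrogen, N4, joined directly to boron, B5. N4 carries a formal positive charge and B5 a formal negative one. Besides B5, N4 bears the hydrogen H4 and a methylene group, and that methylene group is attached to the carbonyl carbon of a methyl ester. B5 bears three hydrogens, among them H5. The partner `[O:1]=[CH:6]c1ncco1` is an aldehyde: its carbonyl carbon C6 is doubly bonded to O1, carries one hydrogen and stands on a ring carbon. That ring is five-membered, and the carbon bearing the aldehyde group lies between the ring oxygen and the ring nitrogen.

The reaction as drawn is `COC(=O)C[NH2+:4][BH3-:5].c1coc([CH:6]=[O:1])n1>>COC(=O)C[NH:4][BH2:5].c1coc([CH2:6][OH:1])n1`. As drawn, from left to right, this step is a transfer of two hydrogens from an amine borane to a carbonyl group. H4 goes from N4 to O1, and H5 goes from B5 to C6. The two hydrogens that move thus start on neighbouring atoms, N4 and B5, and end on neighbouring atoms, O1 and C6. Two bonds form, H4-O1 and H5-C6, and two break, H4-N4 and B5-H5. The carbon-oxygen bond C6-O1 drops to a single bond, so the aldehyde becomes a primary alcohol. N4 and B5 carry no formal charge on the right-hand side of the drawing.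

Along the path the bonds change in one stage. Here the level is B3LYP-D3(BJ)/def2-SVP in the gas phase, energies are told in electronic energy and a barrier is measured from the complex of the two partners, save where something else is named. The bond orders are of Wiberg's kind, in the IAO basis and the charges are IAO charges. For the two migrating hydrogens H4 and H5, 26% of the way along the stretch of the path in which the bonds change, the electronic energy at B3LYP-D3(BJ)/def2-SVP in the gas phase lies 6.4 kcal/mol above the complex of the two partners; H4-O1 measures 1.61 Å (bond order 0.12), H5-C6 measures 1.76 Å (0.15), H4-N4 measures 1.05 Å (0.76), B5-H5 measures 1.25 Å (0.78).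

Where does the transition state lie? The transition state lies at 48% of the stretch of the path in which the bonds change. How far have the bond changes come there? Judged by how far the bond changes have come, the transition state is early. How high is that saddle point above the starting complex? The calculation gives a 10.0 kcal/mol barrier above the complex of the two partners, in electronic energy at B3LYP-D3(BJ)/def2-SVP in the gas phase, and beside it a 13.0 kcal/mol barrier above the complex of the two partners, in electronic energy at ωB97M-V/def2-TZVP//B3LYP-D3(BJ)/def2-SVP in the gas phase.

Then, for the new bonds H4-O1 and H5-C6, 96% of the way along the stretch of the path in which the bonds change, the electronic energy at B3LYP-D3(BJ)/def2-SVP in the gas phase lies 12.0 kcal/mol below the complex of the two partners; H4-O1 measures 0.97 Å (bond order 0.78), H5-C6 measures 1.11 Å (0.87), H4-N4 measures 1.79 Å (0.08), B5-H5 measures 1.97 Å (0.06). The path goes on beyond the point at 96% of that stretch: the energy there is still 6.2 kcal/mol above the minimum at the product end of the path. The step comes out with a reaction energy of -18.2 kcal/mol between the minima at the two ends of the path, in electronic energy at B3LYP-D3(BJ)/def2-SVP in the gas phase.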